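Two new bonds have to be made in `C[Si](C)(C)O[C:3]([CH:4]=[CH2:9])=[CH2:1].FC[CH:6]=[O:5]>>C[Si](C)(C)O[C:3]1=[CH:4][CH2:9][C@H:6](CF)[O:5][CH2:1]1`: C9-C6 and C1-O5. Nothing has to be broken outright, but the drawn double bonds have to change. C9-C4 drops to a single bond, C3-C1 drops to a single bond and C6-O5 drops to a single bond, while C4-C3 rises to a double bond.

Look at the partners. In `[CH2:9]=[CH:4][C:3](=[CH2:1])O[Si](C)(C)C`, C3 carries the oxygen with the trimethylsilyl group, and two alkenes meet there: C4 with C9, and C3 with C1. In `[O:5]=[CH:6]CF`, the aldehyde carbon C6 carries the fluoromethyl group. Join C9 to C6 and C1 to O5, and a six-membered ring closes. The product `C[Si](C)(C)O[C:3]1=[CH:4][CH2:9][C@H:6](CF)[O:5][CH2:1]1` keeps the silyl ether on C3, the fluoromethyl group stays on C6, and O5 now stands in the ring between C6 and C1.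

The step drawn here, read from left to right, is a hetero-Diels-Alder reaction of a diene with a heterodienophile. The transition state is exo, and at the saddle point the reacting atoms form a ring of six atoms. The saddle point and the minima on both sides were optimised at B3LYP-D3(BJ)/def2-SVP, and each other level named below is a single point on those geometries.

A synthetic chemist reading a barrier from a paper needs to ask a few plain things. How high is this barrier at the level of the geometry? What do the other levels give for the same saddle point? How far does each of them stand from the first number?

Energies are given in electronic energy at B3LYP-D3(BJ)/def2-SVP in the gas phase and a barrier is counted from the separated molecules, unless something else is named. The calculation gives a barrier that comes to 17.8 kcal/mol in electronic energy above the separated molecules at B3LYP-D3(BJ)/def2-SVP in the gas phase. Change the basis set on the same geometries, and the saddle point has a barrier that comes to 16.1 kcal/mol in electronic energy above the separated molecules at B3LYP-D3(BJ)/6-31G(d)//B3LYP-D3(BJ)/def2-SVP in the gas phase. Another basis set brings a barrier that comes to 22.8 kcal/mol in electronic energy above the separated molecules at B3LYP-D3(BJ)/def2-TZVP//B3LYP-D3(BJ)/def2-SVP in the gas phase. Now come the two other functionals. The first of them gives a barrier that comes to 19.7 kcal/mol in electronic energy above the separated molecules at M06-2X/6-31G(d)//B3LYP-D3(BJ)/def2-SVP in the gas phase. The second gives a barrier that comes to 22.0 kcal/mol in electronic energy above the separated molecules at ωB97X-D/def2-SVP//B3LYP-D3(BJ)/def2-SVP in the gas phase.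

What about the other end of the path, the ring product against the two starting molecules? The step has a reaction energy of -30.1 kcal/mol in electronic energy between the separate, relaxed molecules of the two sides at B3LYP-D3(BJ)/def2-SVP in the gas phase. With the first change of basis set, the step has a reaction energy of -30.2 kcal/mol in electronic energy between the separate, relaxed molecules of the two sides at B3LYP-D3(BJ)/6-31G(d)//B3LYP-D3(BJ)/def2-SVP in the gas phase. The second change brings a reaction energy of -22.5 kcal/mol in electronic energy between the separate, relaxed molecules of the two sides at B3LYP-D3(BJ)/def2-TZVP//B3LYP-D3(BJ)/def2-SVP in the gas phase. The remaining two levels give a reaction energy of -36.6 kcal/mol in electronic energy between the separate, relaxed molecules of the two sides at M06-2X/6-31G(d)//B3LYP-D3(BJ)/def2-SVP in the gas phase and a reaction energy of -35.5 kcal/mol in electronic energy between the separate, relaxed molecules of the two sides at ωB97X-D/def2-SVP//B3LYP-D3(BJ)/def2-SVP in the gas phase.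

Back to the saddle point, and to the distance of each level from the level of the geometry, in the same order. Going from B3LYP-D3(BJ)/def2-SVP to B3LYP-D3(BJ)/6-31G(d)//B3LYP-D3(BJ)/def2-SVP, in electronic energy in the gas phase, lowers the barrier, counted from the separated molecules, by 1.7 kcal/mol. For the second basis set, going from B3LYP-D3(BJ)/def2-SVP to B3LYP-D3(BJ)/def2-TZVP//B3LYP-D3(BJ)/def2-SVP, in electronic energy in the gas phase, raises the barrier, counted from the separated molecules, by 5.0 kcal/mol. Among the other functionals, going from B3LYP-D3(BJ)/def2-SVP to M06-2X/6-31G(d)//B3LYP-D3(BJ)/def2-SVP, in electronic energy in the gas phase, raises the barrier, counted from the separated molecules, by 1.9 kcal/mol. Last in the row, going from B3LYP-D3(BJ)/def2-SVP to ωB97X-D/def2-SVP//B3LYP-D3(BJ)/def2-SVP, in electronic energy in the gas phase, raises the barrier, counted from the separated molecules, by 4.2 kcal/mol. Outside that comparison, ωB97M-V/def2-TZVP, which benchmarks usually find more accurate, gives this step a barrier of 25.3 kcal/mol and a reaction energy of -29.6 kcal/mol on the same geometries.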